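`CCO[C:6]1=[CH:7][S:9][C@@H:2]1C>>CCO/[C:6]([CH:7]=[S:9])=[CH:2]\C`

`COc1ccc([C:6]2=[CH:7][S:9][C@@H:2]2C)cc1>>COc1ccc(/[C:6]([CH:7]=[S:9])=[CH:2]\C)cc1`

One class holds both reactions shown: taken from left to right as drawn, either one is a four-electron ring opening of a 2H-thiete.

One group separates these two reactions: the ethoxy member has an ethoxy group on C6, and the 4-methoxyphenyl member has a 4-methoxyphenyl group there. On the left-hand side of each reaction stands a four-membered ring of C2, S9, C7 and C6. A double bond joins C6 and C7, and C2 carries a hydrogen and a methyl group. On the right-hand side of each stands an open chain running S9, C7, C6, C2, with the methyl group on the C2 end. The same bonds change in both members. S9-C2 breaks, and that removes the ring. C6-C2 rises to a double bond. S9-C7 rises to a double bond, giving a carbon-sulfur double bond at one end of the chain. C7-C6 drops to a single bond. The changed group sits on C6 on both sides. On the left, C6 is a ring atom; on the right, it is an inner carbon of the chain. Either way, the group stands directly on an atom whose bonds change, next to C2 and C7, and S9 lies further off, with C7 between it and C6.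

The four numbers rest on the structures optimised at B3LYP-D3(BJ)/def2-SVP; either member's reaction energy is a difference between the reactant and the product, each at its lowest located minimum: right-hand side less left-hand side; gas phase and electronic energy are common to the four reaction energies; a difference of 1.0 kcal/mol or less is too close to call; above that, the lower reaction energy is the more negative or less positive one.

At B3LYP/def2-SVP the reaction energy of the ethoxy member is -6.3 kcal/mol and that of the 4-methoxyphenyl member -3.6 kcal/mol: a difference of 2.7 kcal/mol, and the ethoxy member lies lower.

The ethoxy member's reaction energy at B3LYP-D3(BJ)/def2-SVP amounts to -6.8 kcal/mol, the 4-methoxyphenyl member's to -4.3 kcal/mol; the two differ by 2.5 kcal/mol, with the ethoxy member the lower.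

The 4-methoxyphenyl member's reaction energy less the ethoxy member's equals the energy of an exchange on paper, in which the 4-methoxyphenyl member's reaction runs forwards and the ethoxy member's backwards.

The ethoxy member's reaction energy shifts by -0.5 kcal/mol between B3LYP/def2-SVP and B3LYP-D3(BJ)/def2-SVP; the 4-methoxyphenyl member's shifts by -0.7 kcal/mol: the difference goes from +2.7 kcal/mol to +2.5 kcal/mol, a change of 0.2 kcal/mol.

For 120 counted pairs from 97 reactions of the class, a reaction energy shifts by 0.8 kcal/mol in the median, a difference by 0.4 kcal/mol (sizes only); eight in ten differences change by 0.7 kcal/mol at most; for the 81 pairs that can be ranked at B3LYP/def2-SVP, the ranking at B3LYP-D3(BJ)/def2-SVP is the same in 79, reversed in none and too close to call in 2; the pairs counted for the class include this pair.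

For a pair of the class that was not counted, the difference at B3LYP/def2-SVP serves as the estimate at B3LYP-D3(BJ)/def2-SVP, to within 0.7 kcal/mol eight times out of ten; the ranking is kept in 79 of 81 ranked pairs; for a single reaction energy the median shift is 0.8 kcal/mol: at least twice a difference's 0.4 kcal/mol; what is measured is the change of level, not the error of either level.

This pair's own difference changes by 0.2 kcal/mol between the two settings, within the rule's 0.7 kcal/mol; and the ethoxy member keeps the lower reaction energy from B3LYP/def2-SVP to B3LYP-D3(BJ)/def2-SVP.

How often such an estimate holds was counted on some computed cases of the class; for further cases it may hold less often.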